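Notes to self, one change in a pair. Start from the drawing: `[BH3-:9][NH3+:3].COC[C:5](c1ccncc1)=[O:4]>>[BH2:9][NH2:3].COC[C@@H:5](c1ccncc1)[OH:4]`. Here C5 carries a methoxymethyl arm and a 4-pyridyl ring, and O4 sits on C5 as the carbonyl oxygen. The other molecule, `[BH3-:9][NH3+:3]`, has H9 on B9 and H3 on N3, with B9 joined to N3. In the other member a methoxymethyl group replaces the ring on C5, which gives `COC[C:5](=[O:4])COC`. The varied group stands directly on C5, a reacting atom. H9-C5 and H3-O4 form, while H3-N3 and B9-H9 break, and C5-O4 drops to a single bond.

The forecaster reasoned that the electrophilicity of C5 would mainly set the barrier. It expected the 4-pyridyl ring to withdraw density and to stabilise the negative character arriving on the carbon-oxygen unit. The methoxymethyl group was thought to exert only a weak inductive pull and to offer no pi acceptor. The forecaster concluded that the 4-pyridyl member would have the lower barrier, and it guessed a clear gap between the two.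

Energies are given in electronic energy at ωB97M-V/def2-TZVP//B3LYP-D3(BJ)/def2-SVP in the gas phase, unless something else is named, and a barrier is counted from the separated molecules. On the order of the pair, the blind forecast that the 4-pyridyl member would have the lower barrier does not hold: the barrier in electronic energy above the separated molecules at ωB97M-V/def2-TZVP//B3LYP-D3(BJ)/def2-SVP in the gas phase for the 4-pyridyl member, 5.4 kcal/mol, is higher than that for the methoxymethyl member, 3.8 kcal/mol. The blind forecast of 3.0 kcal/mol for the gap by which the 4-pyridyl member would lie below the other, both barriers taken in electronic energy above the separated molecules at ωB97M-V/def2-TZVP//B3LYP-D3(BJ)/def2-SVP in the gas phase, came out 4.6 kcal/mol too large. Written as one difference, the barrier in electronic energy above the separated molecules at ωB97M-V/def2-TZVP//B3LYP-D3(BJ)/def2-SVP in the gas phase of the methoxymethyl member lies 1.6 kcal/mol below that of the 4-pyridyl member.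

Now the transition states. The group sits on C5, and the bond to ask about is H9-C5. By bond order is meant the Wiberg bond order in the IAO basis, at B3LYP-D3(BJ)/def2-SVP. The optimised structures have H9-C5 at 1.40 Å at the transition state of the 4-pyridyl member and H9-C5 at 1.37 Å at the transition state of the methoxymethyl member. H9 travels from B9 to C5. For this transfer, B9-H9 and H9-C5 are about equally far along at the transition state of the 4-pyridyl member, and at the transition state of the methoxymethyl member, B9-H9 and H9-C5 are about equally far along. H3 travels from N3 to O4 in the same step. Here H3-O4 and H3-N3 are about equally far along at the transition state of the 4-pyridyl member, and at the transition state of the methoxymethyl member, H3-O4 and H3-N3 are about equally far along. Setting the two hydrogens against each other, at the transition state of the 4-pyridyl member, H3-O4 is less advanced than B9-H9, and B9-H9 is further along than H3-N3 at the transition state of the 4-pyridyl member.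

The full set of four distances is lengths of 1.35 Å for H3-O4 and 1.40 Å for H9-C5 and 1.16 Å for H3-N3 and 1.37 Å for B9-H9 at the transition state of the 4-pyridyl member, next to lengths of 1.37 Å for H3-O4 and 1.37 Å for H9-C5 and 1.15 Å for H3-N3 and 1.36 Å for B9-H9 at the transition state of the methoxymethyl member. The two members are about the same in the H3-O4 distance, the H3-N3 distance, the B9-H9 distance, the mean share of their change in bond order that the four forming and breaking bonds have made and the synchronicity, all at the transition state.

The step ends at `BN` plus the alcohols `COC[C@H](O)c1ccncc1` and `COCC(O)COC`. Between those end points, the reaction energy in electronic energy between the separate, relaxed molecules of the two sides at ωB97M-V/def2-TZVP//B3LYP-D3(BJ)/def2-SVP in the gas phase for the 4-pyridyl member, -24.8 kcal/mol, and that for the methoxymethyl member, -25.8 kcal/mol, are about the same. One closing check on the two barriers: the barrier in electronic energy above the separated molecules at B3LYP-D3(BJ)/def2-SVP in the gas phase for the methoxymethyl member, -2.9 kcal/mol, is lower than that for the 4-pyridyl member, 0.1 kcal/mol.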